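Which groups sit on or next to the reacting atoms in `N#C[C:7]1=[C:4](C#N)[C@@:5]2(C3CCC3)[CH:1]=[CH:2][C@@H:9]1[CH2:10][CH2:6]2>>N#C[c:7]1[c:4](C#N)[c:5](C2CCC2)[cH:1][cH:2][cH:9]1.[CH2:10]=[CH2:6]`?

As drawn, from left to right, this step is a retro-Diels-Alder loss of an alkene from a bicyclooctadiene to an arene.

The reactant carries three groups beyond its hydrogens. C4 and C7 share a double bond, and each of these two atoms bears a cyano group. C5, a bridgehead bonded to C4, bears a cyclobutyl group. C9, the other bridgehead, is bonded to C7 and bears a hydrogen. C1 and C2 share the other double bond, and each bears one hydrogen. C6 and C10 are methylene ends with no group on them. The cyclobutyl ring and both cyano groups are drawn unchanged on the two sides of the arrow.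

How are these atoms linked? Three bridges of two atoms each join C5 to C9: one through C4 and C7, one through C1 and C2, one through C6 and C10.

Which bonds break? Two do: C5-C6 and C9-C10. Each joins a bridgehead to a methylene end. The step forms no new bond between atoms that were apart in the reactant.

Do the two breaking bonds carry the same groups? Both have a methylene end. At the other end they differ: C5-C6 starts from the carbon with the cyclobutyl group and C9-C10 from the carbon with the hydrogen. C5 has a cyano-bearing neighbour in C4, and C9 has one in C7.

What becomes of the fragments? The C10-C6 bridge leaves as ethene, and C10-C6 rises to a double bond. The remaining atoms C5, C4, C7, C9, C2 and C1 already form a six-membered ring in the reactant, and that ring becomes the arene. C5-C4, C5-C1, C7-C9 and C9-C2 are drawn single in the reactant and gain double-bond character. C4-C7 and C2-C1 are drawn double in the reactant and become bonds of the arene ring.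

What does the arene carry? Its ring bears cyano groups on C7 and C4, with the cyclobutyl group on C5 next to C4, and hydrogens on C1, C2 and C9.

How far along its path does the saddle point of this step lie, and where does that stand among its like?

A bond's progress is the share made of its change in Wiberg bond order from end to end of the path; the energies, electronic, in the gas phase, at B3LYP-D3(BJ)/def2-SVP, count from the minimum at the reactant end of the path. 28.8 kcal/mol is the barrier, -2.9 kcal/mol the reaction energy. The saddle point in numbers: C5-C6 2.13 Å (bond order 0.44) and C9-C10 2.08 Å (bond order 0.48). There the two breaking bonds have come 51% of their way on the mean; in its class, 43 steps computed alike, the median is 50% and eight of ten lie between 49% and 50%: this step lies at the upper edge of that span, within a point of its end. These steps split at their median reaction energy, -10.3 kcal/mol: the more downhill half has its saddle points at a median of 49%, the other half at 50%: within a point of each other: in this class the two halves do not part; this step is of the less downhill half. Taken class by class, 87 classes computed alike: the classes' saddle points lie at a median of 27% in the third with the most downhill median reaction energies (-107.9 kcal/mol to -31.5 kcal/mol), 39% in the middle third, 51% in the third at the uphill end (-9.5 kcal/mol to +39.7 kcal/mol); this step's class, at -10.3 kcal/mol, belongs to the middle third; for related steps textbooks know this direction, the more downhill the earlier the saddle point, as the Hammond postulate. In this step's class the bonds have come within one point of the class's median in eight of ten or more of the steps: so much to allow for on a next step of the class.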